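`O=[C:3]=[C:8](Cl)Cl.O=[C:9]=[C:1](Cl)Cl`

C8-C9, C3-C1, C8-C3 and C1-C9 are the bonds to track in `O=[C:3]=[C:8](Cl)Cl.O=[C:9]=[C:1](Cl)Cl>>O=[C:3]1[C:8](Cl)(Cl)[C:9](=O)[C:1]1(Cl)Cl`. The step drawn here, read from left to right, is a [2+2] cycloaddition of two ketenes to a cyclobutane-1,3-dione.

Reactants: two molecules of one compound, `O=C=C(Cl)Cl`, labelled apart as `O=[C:3]=[C:8](Cl)Cl` and `O=[C:9]=[C:1](Cl)Cl`. Each is a chain of three heavy atoms, an oxygen double-bonded to a carbon and that carbon double-bonded to a second carbon, with two chlorines on the far end. In the molecule holding C3 and C8, C3 carries the oxygen and has no other substituent, C8 carries the two chlorines, and C8-C3 is the carbon-carbon double bond. Its partner is built identically: C9 carries the oxygen, C1 carries the two chlorines, and C1-C9 is the carbon-carbon double bond. Neither molecule has a hydrogen; every atom is carbon, oxygen or chlorine.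

Two bonds form, both of them between the molecules. C8-C9 forms, linking the chlorine-bearing carbon of one molecule to the oxygen-bearing carbon of the other. C3-C1 forms and makes the opposite link, from the oxygen-bearing C3 to the chlorine-bearing C1. C8-C3 drops to a single bond. C1-C9 drops to a single bond. The carbon-oxygen double bonds at C3 and C9 stay as drawn, and so do all four carbon-chlorine bonds. Nothing leaves: every atom of the two reactants is still there in `O=[C:3]1[C:8](Cl)(Cl)[C:9](=O)[C:1]1(Cl)Cl`. What is new is a ring of four carbons, which reads C3, C8, C9, C1 going round, with C3 and C9 each bearing one doubly bonded oxygen and C8 and C1 each bearing two chlorines.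

Counted from the separated molecules; in this class two molecules meet at the saddle point; all at B3LYP-D3(BJ)/def2-SVP, geometries and harmonic frequencies too, as ideal gases at 298.15 K and 1 atm each. From electronic to Gibbs free energy a barrier adds three changes: zero-point energy, thermal enthalpy, and entropy times minus the temperature. This reaction's barrier: 7.8 kcal/mol in electronic energy, 20.7 kcal/mol in free energy; the correction is +12.9 kcal/mol. Two molecules become one unit at the saddle point, so free motion turns into vibration: the entropy term alone comes to +13.0 kcal/mol. In the 99 reactions counted for this class the median correction is +13.8 kcal/mol, four in five from +12.9 kcal/mol to +14.7 kcal/mol; here it lies at the lower end of that range. A margin of 0.9 kcal/mol around the electronic barrier plus 13.8 kcal/mol took in at least four in five of these reactions: keep it for a further reaction. This reaction's own sum, 21.6 kcal/mol, misses the computed 20.7 kcal/mol by 0.9 kcal/mol: inside the margin.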